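How high is the barrier of the step `O=[C:3]1[CH2:7][C@H:5](c2ccc(Br)cc2)[CH2:2]1>>O=[C:3]=[CH2:7].Brc1ccc([CH:5]=[CH2:2])cc1`, and how far does that number differ from one level of theory to another?

C7-C5 breaks and C2-C3 breaks: these are the two ring bonds that have to go. C7-C3 rises to a double bond and C5-C2 rises to a double bond; each of these two is a single bond in the ring as drawn, and no new bond has to be made between atoms that start apart.

The ring of `O=[C:3]1[CH2:7][CH:5](c2ccc(Br)cc2)[CH2:2]1` has four carbon atoms. C3 carries the carbonyl oxygen and is joined to C7 and C2. C5 carries the bromophenyl group and is joined to the same two carbons. Cutting the ring at the two breaking bonds gives two fragments. One holds C3, C7 and the oxygen, and this is `C=C=O`. The other holds C5, C2 and the bromophenyl group, and this is `C=Cc1ccc(Br)cc1`. As drawn, from left to right, this step is a [2+2] cycloreversion of a cyclobutanone to a ketene and an alkene.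

The saddle point of this step and the minima on both sides were optimised at B3LYP-D3(BJ)/def2-SVP in the gas phase. B3LYP-D3(BJ)/6-31G(d) and M06-2X/6-31G(d) are single points on those geometries, with the structures kept as they are. What does each of these two levels do to the barrier, counted against the geometry's own level? How high does the barrier stand at each of the three? And what is the reaction energy at each?

Barriers are counted from the reactant at its lowest located minimum; unless something else is named they are given in electronic energy, in the gas phase, at B3LYP-D3(BJ)/def2-SVP. The first single point differs from the geometry's own level in the basis set. Set against B3LYP-D3(BJ)/def2-SVP, B3LYP-D3(BJ)/6-31G(d)//B3LYP-D3(BJ)/def2-SVP moves the barrier, counted from the reactant at its lowest located minimum, by 0.2 kcal/mol, which counts as about the same, both in electronic energy in the gas phase. The second single point differs from it in both the functional and the basis set. Set against B3LYP-D3(BJ)/def2-SVP, M06-2X/6-31G(d)//B3LYP-D3(BJ)/def2-SVP raises the barrier, counted from the reactant at its lowest located minimum, by 9.9 kcal/mol, both in electronic energy in the gas phase.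

Now the heights themselves, in the same order, with the geometry's own level in front. Keeping the structures of the saddle point and of the minima on both sides as B3LYP-D3(BJ)/def2-SVP gave them, the barrier in electronic energy above the reactant at its lowest located minimum in the gas phase is 39.6 kcal/mol at B3LYP-D3(BJ)/def2-SVP, 39.8 kcal/mol at B3LYP-D3(BJ)/6-31G(d) and 49.5 kcal/mol at M06-2X/6-31G(d).

What remains is the energy of the whole change from the cyclobutanone to the ketene and the alkene. The step carries a reaction energy of 23.6 kcal/mol in electronic energy between the separate, relaxed molecules of the two sides at B3LYP-D3(BJ)/def2-SVP in the gas phase. The first single point brings a reaction energy of 25.5 kcal/mol in electronic energy between the separate, relaxed molecules of the two sides at B3LYP-D3(BJ)/6-31G(d)//B3LYP-D3(BJ)/def2-SVP in the gas phase. The second single point brings a reaction energy of 28.8 kcal/mol in electronic energy between the separate, relaxed molecules of the two sides at M06-2X/6-31G(d)//B3LYP-D3(BJ)/def2-SVP in the gas phase.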